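Two imines stand side by side, `C[C:6]([CH3:1])=[CH:7]/[C:8](C)=[N:2]/c1cc(F)cc(F)c1` and `CCC/[N:2]=[C:8](\C)[CH:7]=[C:6](C)[CH3:1]`. In each, N2 carries the varied group, a 3,5-difluorophenyl group in one and a propyl chain in the other. N2 is double-bonded to C8, which bears a methyl group. C7 links C8 to C6, and C6 bears the methyl carbon C1 and a further methyl group.

What happens to these atoms? The step for the 3,5-difluorophenyl member is drawn as `C[C:6]([CH3:1])=[CH:7]/[C:8](C)=[N:2]/c1cc(F)cc(F)c1>>C[C:6](=[CH2:1])/[CH:7]=[C:8](/C)[NH:2]c1cc(F)cc(F)c1`. H1 leaves C1 and lands on N2: the H1-C1 bond breaks and the H1-N2 bond forms. C1-C6 and C7-C8 each rise to a double bond, while C6-C7 and C8-N2 each drop to a single bond. The propyl member undergoes the same changes. The varied group sits directly on N2, an atom that gains a bond in this step.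

What should that group do to the barrier? From the structures one would expect its effect to arrive through N2. The forecaster reasoned that the lone pair of N2 would reach out to the hydrogen on C1. It reasoned that whatever made this lone pair more available should lower the barrier. A propyl chain should leave the lone pair on nitrogen as a good acceptor. A 3,5-difluorophenyl group should conjugate with it, and its two fluorine atoms should pull density further out of the ring. The forecaster concluded that the propyl member should have the lower barrier. The forecaster judged that an effect carried through a single nitrogen should stay limited.

Unless the sentence names something else, read every energy as electronic energy at ωB97M-V/def2-TZVP on geometries from B3LYP-D3(BJ)/def2-SVP in the gas phase and every barrier as measured from the reactant at its lowest located minimum. The blind forecast that the propyl member would have the lower barrier holds: the barrier in electronic energy above the reactant at its lowest located minimum at ωB97M-V/def2-TZVP//B3LYP-D3(BJ)/def2-SVP in the gas phase for the propyl member, 27.6 kcal/mol, is lower than that for the 3,5-difluorophenyl member, 29.3 kcal/mol. On the size of the gap, the blind forecast of 2.0 kcal/mol for the gap by which the propyl member would lie below the other, both barriers taken in electronic energy above the reactant at its lowest located minimum at ωB97M-V/def2-TZVP//B3LYP-D3(BJ)/def2-SVP in the gas phase, came out 0.3 kcal/mol too large, which counts as a hit. In the calculation, the barrier in electronic energy above the reactant at its lowest located minimum at ωB97M-V/def2-TZVP//B3LYP-D3(BJ)/def2-SVP in the gas phase of the 3,5-difluorophenyl member lies 1.7 kcal/mol above that of the propyl member.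

What do the two transition states look like? By bond order is meant the Wiberg bond order in the IAO basis, by charge the IAO charge, at B3LYP-D3(BJ)/def2-SVP. Start with the two bonds to H1. At the transition state of the 3,5-difluorophenyl member, H1-C1 and H1-N2 are about equally far along, and H1-C1 and H1-N2 are about equally far along at the transition state of the propyl member. Set side by side, the two members are about the same in the share of its change in bond order that H1-N2 has made, the share of its change in bond order that H1-C1 has made, the charge on H1 and the charge on C1, all at the transition state. As for the place on the path, the transition state is central in both members.

What of the atom that carries the varied group? Here the optimised structures give a contrast: the charge on N2 at the transition state of the 3,5-difluorophenyl member, -0.26 e, is more positive than that at the transition state of the propyl member, -0.29 e.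

Where does the step end? The reaction energy in electronic energy between the reactant and the product, each at its lowest located minimum at ωB97M-V/def2-TZVP//B3LYP-D3(BJ)/def2-SVP in the gas phase for the 3,5-difluorophenyl member, 5.1 kcal/mol, is higher than that for the propyl member, 2.7 kcal/mol.

Last comes the pair of barriers from the geometry calculations: the barrier in electronic energy above the reactant at its lowest located minimum at B3LYP-D3(BJ)/def2-SVP in the gas phase for the 3,5-difluorophenyl member, 24.9 kcal/mol, is higher than that for the propyl member, 23.6 kcal/mol.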